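`[CH:9]#[N+:4][CH2-:5].C1C[C:7](=[O:8])CCO1`

Student: What does a methyl group on C9, in place of hydrogen, do to this ring-forming step?

Tutor: Start with what stays the same. Both reactions use the same ketone, `[O:8]=[C:7]1CCOCC1`, and in both C9 bonds to the carbonyl carbon C7 while C5 bonds to the carbonyl oxygen O8. The hydrogen member is drawn as `[CH:9]#[N+:4][CH2-:5].C1C[C:7](=[O:8])CCO1>>C1C[C:7]2(CCO1)[CH:9]=[N:4][CH2:5][O:8]2`. The methyl member is drawn as `C[C:9]#[N+:4][CH2-:5].C1C[C:7](=[O:8])CCO1>>C[C:9]1=[N:4][CH2:5][O:8][C:7]12CCOCC2`. Read across either arrow: C9-C7 forms, C5-O8 forms, C9-N4 drops from a triple to a double bond, and C7-O8 drops to a single bond. The spiro product `C1=NCOC12CCOCC2` carries a new five-membered ring holding one nitrogen and one oxygen.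

The one difference sits in the other molecule: `[CH:9]#[N+:4][CH2-:5]` carries hydrogen on C9, and `[CH2-:5][N+:4]#[C:9]C` carries methyl there. C9 itself gains a bond in the step, and the change stands directly on that reacting atom.

That leaves three questions. What happens to the barrier? Does the bond at C9 respond, or the bond at the other end, C5-O8? And what happens to the charge on C9?

The setting, unless another is named: electronic energy, ωB97M-V/def2-TZVP//B3LYP-D3(BJ)/def2-SVP, the gas phase, with a barrier measured from the separated molecules. On that footing, from the hydrogen member to the methyl member the barrier in electronic energy above the separated molecules at ωB97M-V/def2-TZVP//B3LYP-D3(BJ)/def2-SVP in the gas phase goes down by 2.0 kcal/mol, from 4.6 kcal/mol to 2.6 kcal/mol.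

Now go to the two transition states and take the bonds one at a time. Charges are IAO charges and bond orders are Wiberg bond orders in the IAO basis, at B3LYP-D3(BJ)/def2-SVP. The bond to ask about next is C9-C7, the one on the carbon that carries the change. The optimised saddle point of the hydrogen member has 2.09 Å for C9-C7 and 2.44 Å for C5-O8 at the transition state of the hydrogen member, and C9-C7 is further along than C5-O8 at the transition state of the hydrogen member. In the methyl member the calculation locates 2.11 Å for C9-C7 and 2.51 Å for C5-O8 at the transition state of the methyl member. At the transition state of the methyl member, C9-C7 is further along than C5-O8. Side by side, the two members are about the same in the C9-C7 distance, the charge on C7 and the charge on O8, all at the transition state, and the transition state is early in both members.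

Then comes the other end of the forming ring: C5-O8 at the transition state of the methyl member, 2.51 Å, is longer than that bond at the transition state of the hydrogen member, 2.44 Å. On the carbon that carries the group, the charge on C9 at the transition state of the hydrogen member, -0.09 e, is more negative than that at the transition state of the methyl member, 0.07 e. At the methylene end, the calculation places C5 with a charge of -0.13 e at the transition state of the hydrogen member and C5 with a charge of -0.15 e at the transition state of the methyl member.

Where does the step end? The reaction energy in electronic energy between the separate, relaxed molecules of the two sides at ωB97M-V/def2-TZVP//B3LYP-D3(BJ)/def2-SVP in the gas phase for the hydrogen member, -59.5 kcal/mol, is higher than that for the methyl member, -62.0 kcal/mol.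

And the distance at the transition state, how does it go with the barrier in this pair?

In this pair the lower barrier in electronic energy above the separated molecules at ωB97M-V/def2-TZVP//B3LYP-D3(BJ)/def2-SVP in the gas phase goes with the longer C5-O8 distance at the transition state.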